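What can be read off the drawing before any number is asked for? The starting structure is `C[C:2](C)=[CH:9][N:7]=[C:4]=O`. C2 carries two methyl groups and is doubly bonded to C9. C9 bears one hydrogen and is joined to N7, and N7 is doubly bonded to C4, the carbon of the isocyanate group, which also carries the oxygen.

Which ways can this chain close on itself? On path 2 the bond C2-C4 forms, and the product `C[C:2]1(C)[C:4](=O)[N:7]=[CH:9]1` is a ring of four atoms. In the drawing C2-C9 drops to a single bond, C9-N7 rises to a double bond, and N7-C4 drops to a single bond. On path 1 two bonds form, C9-C4 and C2-N7, and the product `C[C:2]1(C)[N:7]2[C:4](=O)[CH:9]21` holds two rings of three atoms that share the C9-N7 bond. There the drawing has single bonds where the starting structure had its carbon-carbon and carbon-nitrogen double bonds.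

What would one say without a calculation? The forecaster pictured path 2 as a ring closure of the conjugated chain in which the two pi bonds would turn in concert. It reasoned that the methyl groups should make C2 the more nucleophilic end toward the electrophilic isocyanate carbon, a premise that is probably mistaken, since the methyl groups push the alkene's pi density toward C9 and any push toward C2 comes from N7. The forecaster judged that the product of path 2 would be an ordinary small ring. For path 1 the forecaster argued that both ends of the alkene would have to bend onto both ends of the carbon-nitrogen double bond across a short link. It reasoned that the penalty of the bicyclic product should already be present at the saddle point. The forecaster expected that path 2 would have the lower barrier, with a wide gap between the two.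

A convention has to stand before any energy: unless something else is named, an energy here is an electronic energy at ωB97M-V/def2-TZVP on geometries from B3LYP-D3(BJ)/def2-SVP in the gas phase, and a barrier is counted from the minimum at the reactant end of the path. On the order of the two paths, the blind forecast that path 2 would have the lower barrier holds: the barrier in electronic energy above the minimum at the reactant end of the path at ωB97M-V/def2-TZVP//B3LYP-D3(BJ)/def2-SVP in the gas phase on path 2, 47.4 kcal/mol, is lower than that on path 1, 65.7 kcal/mol. The blind forecast of 20.0 kcal/mol for the gap by which path 2 would lie below the other, both barriers taken in electronic energy above the minimum at the reactant end of the path at ωB97M-V/def2-TZVP//B3LYP-D3(BJ)/def2-SVP in the gas phase, came out 1.7 kcal/mol too large, which counts as a hit.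

How do the two climbs compare once both are counted from the common starting minimum? In the calculation, the barrier in electronic energy above the minimum at the reactant end of the path at ωB97M-V/def2-TZVP//B3LYP-D3(BJ)/def2-SVP in the gas phase of path 2 lies 18.3 kcal/mol below that of path 1. The verdict is that path 2 is favoured over path 1, of the paths computed.

What lies at the far end of each path? The computed minima show that the reaction energy in electronic energy between the minima at the two ends of the path at ωB97M-V/def2-TZVP//B3LYP-D3(BJ)/def2-SVP in the gas phase on path 1, 43.2 kcal/mol, is higher than that on path 2, 19.4 kcal/mol.

How far have the new bonds come at each saddle point? One definition is needed here: by bond order is meant the Wiberg bond order in the IAO basis, by charge the IAO charge, at B3LYP-D3(BJ)/def2-SVP. On path 2 the reacting atoms form a ring of four atoms, and C2-C4 stands at 45% of its change in bond order at the transition state of path 2. Path 1 has two new bonds to ask about: C9-C4 stands at 82% of its change in bond order at the transition state of path 1, and C2-N7 stands at 37% of its change in bond order. As to their sequence, at the transition state of path 1, C9-C4 is further along than C2-N7. On the position along the path, the transition state is central in both paths.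

Where does the charge sit on the atom that both paths bond to? C4 takes a new carbon-carbon bond in either case. The computed populations say that the charge on C4 at the transition state of path 2, 0.47 e, is more positive than that at the transition state of path 1, 0.41 e.

Does the charge on C4 go along with the barrier in this pair?

In this pair the lower barrier in electronic energy above the minimum at the reactant end of the path at ωB97M-V/def2-TZVP//B3LYP-D3(BJ)/def2-SVP in the gas phase goes with the more positive charge on C4 at the transition state.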